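In the reaction drawn as `CO[C:8](=[O:5])[N-:9][N+:4]#[C:7]c1ccc(F)cc1>>CO[c:8]1[o:5][c:7](-c2ccc(F)cc2)[n:4][n:9]1`, a fluorophenyl group sits on C7, with its fluorine para to the point of attachment, and a methoxycarbonyl group sits on N9. The step drawn here, read from left to right, is a ring closure of an N-acyl nitrile imine to a 1,3,4-oxadiazole. The ring closes through the carbonyl oxygen of the alkoxycarbonyl group on nitrogen, not through that group's alkoxy oxygen. The reactant is a neutral molecule drawn with two formal charges: N9 carries the negative one and its neighbour N4 the positive one. N4 is joined to C7 by a triple bond. The reacting chain runs from C7 through N4 and N9 to C8, the carbon of the methoxycarbonyl group, which bears the methoxy oxygen and is double-bonded to O5. The product is a neutral five-membered ring of O5, C7, N4, N9 and C8, drawn with no formal charges. The one new bond is C7-O5, which closes the ring. C8-O5, drawn double on the left, and C7-N4, drawn triple on the left, each stand as ring bonds on the right. N9-C8 gains double-bond character. No structure was relaxed in a solvent model: each such model acts on the gas-phase geometries as they are; barriers are told in electronic energy, at B3LYP-D3(BJ)/def2-SVP; each barrier stands above the reactant at its lowest located minimum. This step's barrier stands at 11.2 kcal/mol in the gas phase and at 13.3 kcal/mol in a conductor-like polarizable continuum model of acetonitrile, a shift of +2.1 kcal/mol with the change of medium. Taking the 134 counted steps of the class together, the median shift of the barrier is +1.5 kcal/mol; eight of ten lie between +0.6 kcal/mol and +1.9 kcal/mol; this step belongs to those counted and lies above that span. If a further step of this class is in question, its barrier in the gas phase plus 1.5 kcal/mol stands for the one in the conductor-like model of acetonitrile; the margin that goes with the estimate is 0.9 kcal/mol, the farthest that the span runs from its median; no error of a continuum model is in that margin, only the spread of the shift; more than half of the median shift is margin here (0.9 kcal/mol of 1.5 kcal/mol): the direction carries to a further step, the size much less so. Taking this step as the case, 11.2 kcal/mol plus 1.5 kcal/mol is 12.7 kcal/mol; the barrier computed in the conductor-like model of acetonitrile is 13.3 kcal/mol; the gap, 0.6 kcal/mol, lies inside the margin; without the 1.5 kcal/mol of the rule the gap is 2.1 kcal/mol; the margin goes by the span's longer side, so a step past the end that lies nearer the median may still be inside it.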